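What has to happen to the bonds in `CC(=O)O[C:9]1=[CH:2][C@H:8](C)[O:7]1>>CC(=O)O[C:9](/[CH:2]=[CH:8]/C)=[O:7]`, and how high is the barrier for it?

One bond has to break, O7-C8. O7-C9 rises to a double bond, C2-C8 rises to a double bond, and C9-C2 drops to a single bond. The step drawn here, read from left to right, is a four-electron ring opening of a 2H-oxete.

Take the reactant atom by atom. `CC(=O)O[C:9]1=[CH:2][C@H:8](C)[O:7]1` is a four-membered ring of one oxygen and three carbons, closed in the order O7, C9, C2, C8 and back to O7. The ring holds one double bond, C9-C2. C9 has three neighbours: the ring oxygen O7, the ring carbon C2, and outside the ring the oxygen of an acetoxy group. C2 carries one hydrogen besides its two ring bonds. C8 is the one saturated carbon of the ring and the stereocentre of the molecule: it carries a methyl group and a hydrogen besides its bonds to C2 and O7. O7 has two bonds, both in the ring, to C9 and C8.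

The product `CC(=O)O[C:9](/[CH:2]=[CH:8]/C)=[O:7]` is an open chain, an anhydride. New in it are the carbonyl group of C9 and O7 and the carbon-carbon double bond between C2 and C8, drawn E, with the methyl group on C8 opposite C9. O7 now bears C9 alone, and C8 is no longer a stereocentre. The acetoxy group on C9 is the same in both structures.

Electronic energies in the gas phase, barriers from the reactant at its lowest located minimum; both levels on geometries from B3LYP-D3(BJ)/def2-SVP. This step's barrier reads 19.2 kcal/mol at B3LYP-D3(BJ)/def2-SVP and 17.3 kcal/mol at B3LYP-D3(BJ)/def2-TZVP, a move by -1.9 kcal/mol. Of its class 206 steps are computed alike: for them that move has a median of -1.8 kcal/mol, and eight of ten lie between -2.4 kcal/mol and -1.3 kcal/mol: this step lies inside that span. What to allow for on a next step of this class computed alike: 0.6 kcal/mol around the barrier at B3LYP-D3(BJ)/def2-SVP with the class's median added, as in eight of ten or more of these steps. Tried on this step: 17.4 kcal/mol expected, 17.3 kcal/mol found at B3LYP-D3(BJ)/def2-TZVP: off by 0.1 kcal/mol, inside the allowance.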